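On seeing `C[C:9](=O)[O:5]/[C:4](C)=[N:2]/c1ccc(Cl)cc1>>C[C:9](=O)[N:2](c1ccc(Cl)cc1)[C:4](C)=[O:5]`, the forecaster thought of an acetyl group moving from O5 to N2. The step drawn here, read from left to right, is a Mumm rearrangement. On the left, C9 belongs to an acetyl group bound through O5 to C4, and C4 carries a methyl group and a double bond to N2. N2 bears the para-chlorophenyl ring. On the right, N2 holds that ring, C9 and C4, and C4 carries a double bond to O5. So N2-C9 forms and O5-C9 breaks, while C4-N2 drops to a single bond and C4-O5 rises to a double bond.

The forecaster reasoned that the lone pair of N2 would attack C9 and that O5-C9 would be cleaved in the same event. The forecaster expected N2, C4, O5 and C9 to close into a tight cycle at the transition state because N2 and O5 stood on the same carbon. C9 should become roughly tetrahedral there, bonded to both heteroatoms at once. The forecaster judged such a tight cycle a costly arrangement. It reasoned that the imine nitrogen would be a weak nucleophile. The forecaster thought that conjugation into the aryl ring would weaken it further and that the para-chloro substituent would add to this. The acetyl carbonyl should be a good electrophile, and O5 should end as a carbonyl oxygen. The forecaster reasoned that two amide-type units in the product would drive the step. The forecaster inferred a definite barrier height from this balance. Both partial bonds were expected to be stretched beyond a normal single bond and to stop short of full separation. The forecaster assumed that a product on the more stable side would mean a transition state that was not late, and it concluded that the transition state would be central. A definite length was expected for each of N2-C9 and O5-C9.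

The optimised saddle point has a single imaginary frequency of 334i cm-1. Of the stretching of the two forming and breaking bonds in the imaginary mode, N2-C9 makes up 39%; of the stretching of the two forming and breaking bonds in the imaginary mode, O5-C9 makes up 61%.

The new bond comes first. The path finishes with N2-C9 measuring 1.43 Å at the product end of the path, and the saddle point has N2-C9 measuring 1.91 Å at the transition state. The forecast of 1.85 Å for N2-C9 is 0.06 Å shorter than the calculated value and counts as a hit. The bond that breaks is the next question. The path starts with O5-C9 measuring 1.40 Å at the reactant end of the path, and the saddle point has O5-C9 measuring 1.78 Å at the transition state. On this second distance, the forecast of 1.75 Å for O5-C9 is 0.03 Å shorter than the calculated value and counts as a hit.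

Electron distribution is the next topic. By bond order is meant the Wiberg bond order in the IAO basis, by charge the IAO charge, at B3LYP-D3(BJ)/def2-SVP. The path starts with O5 with a charge of -0.33 e at the reactant end of the path and passes through O5 with a charge of -0.43 e at the transition state. The nitrogen end of the migration offers N2 with a charge of -0.32 e at the reactant end of the path and N2 with a charge of -0.28 e at the transition state. The migrating carbon offers C9 with a charge of 0.53 e at the reactant end of the path and C9 with a charge of 0.51 e at the transition state.

How far have the bonds come at the transition state? The saddle point carries an N2-C9 bond order of 0.41 and an O5-C9 bond order of 0.46. Around the central carbon it carries a C4-O5 bond order of 1.33 and a C4-N2 bond order of 1.49. N2-C9 has made 38% of its change in bond order, and O5-C9 has made 52% of its change in bond order. On average the two forming and breaking bonds stand at 45% of their change in bond order, and the structure has a synchronicity of 0.85 at the transition state. The blind forecast that the transition state would be central holds: the saddle point is central.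

The energies remain. Energies are given in electronic energy with zero-point energy at ωB97M-V/def2-TZVP//B3LYP-D3(BJ)/def2-SVP in the gas phase, unless something else is named, and a barrier is counted from the reactant at its lowest located minimum. The step as a whole has a -11.2 kcal/mol reaction energy in electronic energy with zero-point energy between the separate, relaxed molecules of the two sides at ωB97M-V/def2-TZVP//B3LYP-D3(BJ)/def2-SVP in the gas phase. Continuum models come in next. Going from the gas phase to a conductor-like polarizable continuum model of acetonitrile at B3LYP-D3(BJ)/def2-SVP, in electronic energy, moves the barrier, counted from the reactant at its lowest located minimum, by 0.8 kcal/mol, which counts as about the same. Going from the gas phase to the SMD (solvation model based on density) continuum model of acetonitrile at B3LYP-D3(BJ)/def2-SVP, in electronic energy, lowers the barrier, counted from the reactant at its lowest located minimum, by 1.5 kcal/mol. Going from the gas phase to a conductor-like polarizable continuum model of toluene at B3LYP-D3(BJ)/def2-SVP, in electronic energy, moves the barrier, counted from the reactant at its lowest located minimum, by 0.4 kcal/mol, which counts as about the same. Going from the gas phase to the SMD (solvation model based on density) continuum model of toluene at B3LYP-D3(BJ)/def2-SVP, in electronic energy, lowers the barrier, counted from the reactant at its lowest located minimum, by 1.6 kcal/mol. As for the climb itself, on the geometries optimised at B3LYP-D3(BJ)/def2-SVP, the saddle point's and those of the minima on both sides, the barrier in electronic energy with zero-point energy above the reactant at its lowest located minimum in the gas phase comes to 17.1 kcal/mol at B3LYP-D3(BJ)/def2-SVP, 18.4 kcal/mol at B3LYP/6-31G(d), 17.4 kcal/mol at B3LYP-D3(BJ)/6-31G(d), 21.7 kcal/mol at M06-2X/6-311+G(d,p) and 19.9 kcal/mol at ωB97M-V/def2-TZVP. The blind forecast of 32.0 kcal/mol for the barrier in electronic energy with zero-point energy above the reactant at its lowest located minimum at ωB97M-V/def2-TZVP//B3LYP-D3(BJ)/def2-SVP in the gas phase lies 12.1 kcal/mol over the calculated value.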